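At the reactant end of the path stands `[H]/[C-:9]=C(\O)[N+:7](=C)[CH:1]=C`. As drawn, N7 is a positively charged nitrogen with three carbon neighbours: a methylene group held by a double bond, the vinyl group through C1, and the carbon that carries the hydroxyl group. That carbon is doubly bonded to C9, which bears one hydrogen and the formal negative charge. C9 and C1 are thus separated by two atoms, the hydroxyl-bearing carbon and N7, and have no bond to each other. The product is `C=[CH:1]/[CH:9]=C(/O)[N:7]=C`. In it the vinyl group is attached to C9, N7 is neutral and keeps only the methylene group and the hydroxyl-bearing carbon, and both formal charges are gone. Comparing the two drawings, the bookkeeping is short. C9-C1 forms. C1-N7 breaks. The vinyl group moves from nitrogen to the anionic carbon, and C1 is the atom that takes part in both changes.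

Three questions are open. How do the two changing bonds stand when the energy reaches its top? Where on the path does that top lie? How high is it? Two conventions are needed to read the answers: by bond order is meant the Wiberg bond order in the IAO basis, by charge the IAO charge, and unless something else is named, an energy here is an electronic energy at B3LYP-D3(BJ)/def2-SVP in the gas phase, and a barrier is counted from the minimum at the reactant end of the path.

The place to look at is C1, with C9 on one side and N7 on the other. In the calculation, at 25% of the stretch of the path in which the bonds change the electronic energy at B3LYP-D3(BJ)/def2-SVP in the gas phase is 17.3 kcal/mol above the minimum at the reactant end of the path, with C9-C1 at 1.94 Å (bond order 0.51), C1-N7 at 1.54 Å (0.81). As for the position of the saddle point, the transition state comes at 26% of the stretch of the path in which the bonds change. Judged by how far the bond changes have come, the transition state is early. On the standing of the two bonds relative to each other there, C9-C1 is further along than C1-N7 at the transition state. Does the path pause between the two events? The computed answer is that along the path the bonds change in one stage.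

The height of the step is then a matter of one number at each of two levels. The path itself has a barrier in electronic energy above the minimum at the reactant end of the path at B3LYP-D3(BJ)/def2-SVP in the gas phase that comes to 17.3 kcal/mol. A single-point energy on the same geometries yields a barrier in electronic energy above the minimum at the reactant end of the path at ωB97M-V/def2-TZVP//B3LYP-D3(BJ)/def2-SVP in the gas phase that comes to 17.1 kcal/mol.

Beyond the saddle point the thing to watch is again C1 and its two partners, now on the side of the path that leads to the neutral product. What remains of the link to nitrogen, and what has the carbon-carbon contact become? What is the energy there, counted from the same zero? Toward the product end, at 74% of the stretch of the path in which the bonds change the electronic energy at B3LYP-D3(BJ)/def2-SVP in the gas phase is 44.1 kcal/mol below the minimum at the reactant end of the path, with C9-C1 at 1.51 Å (bond order 1.01), C1-N7 at 2.34 Å (0.04).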